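`N#C[C:1]1=[C:4](c2ccoc2)[C@@H:2]2O[C@H:7]1[CH:5]=[CH:8]2`

C1 carries a cyano group, C4 carries a furyl group, and these two atoms share a double bond. C4 stands next to C2 and C1 stands next to C7. C2 and C7 are the two bridgehead carbons, each with one hydrogen, and the bridging oxygen ties them to each other. The remaining bridge joins C2 to C8 and C7 to C5. C5 and C8 share a double bond and carry nothing but hydrogen. What does the arrow ask of these atoms? The step as drawn runs `N#C[C:1]1=[C:4](c2ccoc2)[C@@H:2]2O[C@H:7]1[CH:5]=[CH:8]2>>N#C[c:1]1[c:4](-c2ccoc2)[cH:2]o[cH:7]1.[CH:8]#[CH:5]`. The step drawn here, read from left to right, is a retro-Diels-Alder loss of an alkyne from a 7-oxanorbornadiene to a furan. Compare the two sides: two bonds break, C2-C8 and C7-C5. C5 and C8 leave as acetylene, while C1, C4, C2, C7 and the oxygen stay behind as the new furan ring.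

What should one expect from that? The forecaster reasoned that a new furan ring and a free acetylene would release much energy. It thought that the cyano and furyl groups should lower the barrier. The forecaster argued that C5 and C8 carried only hydrogen and that the two substituents stood remote, so the two bonds should break together. The forecaster inferred an early transition state from the strong release of energy. It pictured a single stage through one transition state, with no intermediate on the way.

All of that wants checking against the atoms. Barriers are counted from the minimum at the reactant end of the path; unless something else is named they are given in electronic energy, in the gas phase, at B3LYP-D3(BJ)/def2-SVP. By bond order is meant the Wiberg bond order in the IAO basis. How long are C2-C8 and C7-C5 at a point close to the reactant end? 4% into the stretch of the path in which the bonds change, the electronic energy at B3LYP-D3(BJ)/def2-SVP in the gas phase stands at 6.4 kcal/mol above the minimum at the reactant end of the path; C2-C8 is 1.69 Å long (bond order 0.90), C7-C5 is 1.65 Å long (0.91).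

Where does the transition state lie? The transition state lies at 53% of the stretch of the path in which the bonds change. Does the bond at C2 stand apart from the bond at C7 at that point? At the transition state, C2-C8 and C7-C5 are about equally far along. And where along the stretch does each of the two bonds reach its midpoint? C2-C8 is half changed at 45% of the stretch of the path in which the bonds change, and C7-C5 is half changed at 47% of that stretch.

How high is the pass? The calculation finds a barrier in electronic energy above the minimum at the reactant end of the path at ωB97M-V/def2-TZVP//B3LYP-D3(BJ)/def2-SVP in the gas phase that comes to 43.5 kcal/mol. Beside it stands a barrier in electronic energy above the minimum at the reactant end of the path at B3LYP-D3(BJ)/def2-SVP in the gas phase that comes to 39.5 kcal/mol. The blind forecast of 25.0 kcal/mol for the barrier in electronic energy above the minimum at the reactant end of the path at B3LYP-D3(BJ)/def2-SVP in the gas phase came out 14.5 kcal/mol too low. The blind forecast that the transition state would be early does not hold: judged by how far the bond changes have come at the transition state, 61% on average (under 40% early, over 60% late), the transition state is late; the per cent of the stretch says where it lies on the way, which is another measure. On the sequence of C2-C8 and C7-C5, the blind forecast that the two bonds would change together along the path is left without a verdict here. And the shape of the path as a whole? The forecast that the path would run in one stage holds: along the path the bonds change in one stage.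

Beyond the saddle point, what remains of C2-C8 and C7-C5? 74% into the stretch of the path in which the bonds change, the electronic energy at B3LYP-D3(BJ)/def2-SVP in the gas phase stands at 34.0 kcal/mol above the minimum at the reactant end of the path; C2-C8 is 2.39 Å long (bond order 0.15), C7-C5 is 2.36 Å long (0.16). At 74% of that stretch the path is not yet at its end: the energy there lies 18.5 kcal/mol above the minimum at the product end of the path. The step has a reaction energy in electronic energy between the minima at the two ends of the path at B3LYP-D3(BJ)/def2-SVP in the gas phase that comes to 15.5 kcal/mol. The forecast that the step would release much energy does not hold at this level: between these minima the step runs uphill.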